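In `CO[C:6]1=[CH:9][C@H:7](Cc2ccccc2)[C:4]1=O>>CO[C:6](/[CH:9]=[CH:7]\Cc1ccccc1)=[C:4]=O`, a methoxy group sits on C6 and a benzyl group on C7, and each of these two ring carbons stands next to the carbonyl carbon C4. The benzyl group is a methylene linked to a phenyl ring, and its methylene carbon is bonded directly to C7. C7 is a stereocentre and carries one hydrogen beside the benzyl group; C9, between C6 and C7, carries one hydrogen as well. The reactant is a ketone whose four-membered ring holds one carbon-carbon double bond. That double bond joins C6 to C9, and the methoxy oxygen is bonded to C6. No second molecule takes part in the step. C4-C7 breaks and the ring opens to a chain. C6-C9 drops to a single bond, and C4-C6 and C9-C7 each rise to a double bond. The product is an open-chain ketene: C4 now has two double bonds, one to its oxygen and one to C6, and C9 and C7 are alkene carbons. C7 is no longer a stereocentre in the product.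

31 reactions that we have computed ourselves make up a card (the numbers of one class's reactions, counted together) of this reaction's class: each is, as drawn, an electrocyclic ring opening of a cyclobutenone to a vinylketene; they all start from a cyclobutenone with one group or two groups at position 4 and a substituted alkyl group at position 3 or 4; for each the path counted is the one that forms the new stereogenic double bond in the (Z) form. Measured from the minimum at the reactant end of the path, every barrier here is an electronic energy at ωB97M-V/def2-TZVP//B3LYP-D3(BJ)/def2-SVP in the gas phase. From 24.9 kcal/mol to 32.5 kcal/mol run the middle eight tenths of the card's barriers; the median of all is 30.5 kcal/mol. The card's test on itself: each member is left out in turn and given the median of the others; the mean absolute error is 3.1 kcal/mol, and 45% of the estimates lie within two kcal/mol. The other members' median gives this reaction 29.9 kcal/mol. 37.4 kcal/mol is the barrier from this reaction's own calculation. Among the card's barriers this one lies over the upper end of the span that holds eight of ten. The estimate is 7.5 kcal/mol too low; this miss is larger than the card's mean error, 3.1 kcal/mol. At the saddle point, C4-C7 spans 2.09 Å to 2.18 Å over the card's middle eight tenths, is estimated at 2.12 Å and calculated at 2.22 Å.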